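`C[C:2](C)=[C:6]=O.C[Si](C)(C)[C:3]#[CH:9]`

The bonds at stake are C2-C9, C6-C3, C2-C6 and C3-C9, all between labelled atoms of `C[C:2](C)=[C:6]=O.C[Si](C)(C)[C:3]#[CH:9]>>C[Si](C)(C)[C:3]1=[CH:9][C:2](C)(C)[C:6]1=O`. As drawn, from left to right, this step is a [2+2] cycloaddition of a ketene with an alkyne to a cyclobutenone.

Each molecule brings two neighbouring labelled carbons to the step. In the ketene `C[C:2](C)=[C:6]=O`, C2 and C6 are joined by a double bond, and C6 is joined to an unlabelled oxygen by a second double bond, which gives a chain of three atoms. C2 is the end carbon of that chain and bears two methyl groups and no hydrogen. C6 is the middle atom and bears nothing beyond C2 and the oxygen.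

In the alkyne `C[Si](C)(C)[C:3]#[CH:9]`, C3 and C9 are joined by a triple bond. C3 bears a trimethylsilyl group, attached through silicon, and C9 bears one hydrogen. The two ends of the alkyne differ, so the drawing specifies which end meets which ketene carbon.

C2-C9 forms, joining the dimethyl-substituted carbon of the ketene to the hydrogen-bearing end of the alkyne. C6-C3 forms, joining the oxygen-bearing carbon of the ketene to the silicon-bearing end. These are the two new bonds. C2-C6 drops to a single bond, and C3-C9 drops from a triple to a double bond. As drawn, the double bond between C6 and its oxygen stays, and the two molecules lose no atom.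

What is new in the product `C[Si](C)(C)[C:3]1=[CH:9][C:2](C)(C)[C:6]1=O` is a four-membered carbon ring made of C2, C9, C3 and C6. It holds a ketone at C6, a ring carbon with two methyl groups at C2, and a ring double bond with its silicon substituent on C3.

Counted from the separated molecules; in this class two molecules meet at the saddle point; all at B3LYP-D3(BJ)/def2-SVP, geometries and harmonic frequencies too, as ideal gases at 298.15 K and 1 atm each. A Gibbs free energy of activation adds to the electronic barrier the changes in zero-point energy, thermal enthalpy and, times minus the temperature, entropy. 20.8 kcal/mol in electronic energy, 33.0 kcal/mol in free energy: a correction of +12.2 kcal/mol. Two molecules become one unit at the saddle point, so free motion turns into vibration: the entropy term alone comes to +12.5 kcal/mol. 70 reactions counted for the class: a median correction of +11.9 kcal/mol, four in five between +10.2 kcal/mol and +13.6 kcal/mol; here it lies inside that range. Adding 11.9 kcal/mol to the electronic barrier of each of these reactions gave the one in free energy to within 1.7 kcal/mol in at least four cases in five: the margin to keep. Here: 20.8 kcal/mol plus 11.9 kcal/mol makes 32.7 kcal/mol, against 33.0 kcal/mol computed: 0.3 kcal/mol apart, inside the margin.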